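Which bonds change on the way through this step, `C=CC[N+:3](=[CH2:2])[O-:9].CN(C)[CH:5]=[CH2:4]>>C=CC[N:3]1[CH2:2][C@@H:5](N(C)C)[CH2:4][O:9]1`, and how high is its barrier?

Let us start with the bonds that have to be made: C2-C5 and O9-C4. As drawn, from left to right, this step is a 1,3-dipolar cycloaddition of a nitrone to an alkene. Now take the two molecules on the left. The nitrone, `C=CC[N+:3](=[CH2:2])[O-:9]`, has a double bond from N3 to the methylene carbon C2; N3 carries the positive formal charge and an allyl group, and O9, bonded to N3, carries the negative formal charge. The alkene, `[CH2:4]=[CH:5]N(C)C`, has a double bond between C5 and the methylene carbon C4, and C5 bears the dimethylamino group. On the way to the product, `C=CC[N:3]1[CH2:2][C@@H:5](N(C)C)[CH2:4][O:9]1`, C2-N3 drops to a single bond, and C5-C4 drops to a single bond as well. The ring of the product has five atoms, running N3, C2, C5, C4, O9 and back to N3. The product carries no formal charge on N3 or O9. C5 keeps one hydrogen and is drawn as a stereocentre.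

The structures are the gas-phase ones throughout, and a solvent model is laid on them in single-point calculations; the zero of every barrier is the separated molecules; the barriers told here are electronic energies, all at B3LYP-D3(BJ)/def2-SVP. This step's barrier is 14.7 kcal/mol in the gas phase and 16.9 kcal/mol in a conductor-like polarizable continuum model of toluene: the change of medium shifts the barrier by +2.2 kcal/mol. Across the 489 steps counted in this class, the same change of medium shifts the barrier by +1.6 kcal/mol in the median, and by +0.9 kcal/mol to +2.4 kcal/mol in eight of ten; this step belongs to those counted and lies within that span. If a further step of this class is in question, add 1.6 kcal/mol to the value in the gas phase, and the result estimates that step's barrier in the conductor-like model of toluene, the margin being 0.8 kcal/mol, the farthest that the span runs from its median; such a margin leaves the continuum model's own error aside. On the present step 14.7 kcal/mol plus 1.6 kcal/mol comes out at 16.3 kcal/mol; the barrier computed in the conductor-like model of toluene is 16.9 kcal/mol; the two lie 0.6 kcal/mol apart, inside the margin; with nothing added the gap would be 2.2 kcal/mol.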